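`C[C:3](N)=[O:8].N[CH:9]=[O:6]`

At the saddle point the reacting atoms C3, O8, C9 and O6 form a ring of four atoms. The two molecules that enter it are `CC(N)=O` and `NC=O`, each an amide with one carbonyl group. In `C[C:3](N)=[O:8]` the carbonyl carbon C3 carries a methyl group, an amino group and the oxygen O8. In `N[CH:9]=[O:6]` the carbonyl carbon C9 carries a hydrogen, an amino group and the oxygen O6. The product `C[C@@:3]1(N)[O:6][C@@H:9](N)[O:8]1` holds both carbons and both oxygens in one cycle, with carbon and oxygen alternating around it. Reading from the reactants to this product, each carbonyl oxygen must become attached to the carbonyl carbon of the other molecule. C3-O6 forms and O8-C9 forms. C3-O8 drops to a single bond, and C9-O6 drops to a single bond. No atom leaves and no hydrogen changes its place, and the methyl group and both amino groups stay where they were. The whole step reads `C[C:3](N)=[O:8].N[CH:9]=[O:6]>>C[C@@:3]1(N)[O:6][C@@H:9](N)[O:8]1`.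

The geometries of the saddle point and of the minima on both sides were optimised at B3LYP-D3(BJ)/def2-SVP in the gas phase; every other level enters as a single point on those geometries. An energy needs a convention: unless something else is named, an energy here is an electronic energy at B3LYP-D3(BJ)/def2-SVP in the gas phase, and a barrier is counted from the separated molecules. How high does the saddle point stand above the two amides at the geometry's own level? The optimisation yields a 41.6 kcal/mol barrier in electronic energy above the separated molecules at B3LYP-D3(BJ)/def2-SVP in the gas phase. What remains of this number when the dispersion term is left out? On those geometries the calculation finds a 45.3 kcal/mol barrier in electronic energy above the separated molecules at B3LYP/def2-SVP//B3LYP-D3(BJ)/def2-SVP in the gas phase. On the part of that term, at B3LYP-D3(BJ)/def2-SVP, in electronic energy, the D3(BJ) dispersion term lowers the barrier, counted from the separated molecules, by 3.7 kcal/mol.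

What does the next level in the series give for this saddle point? The result is a 41.7 kcal/mol barrier in electronic energy above the separated molecules at M06-2X/def2-TZVP//B3LYP-D3(BJ)/def2-SVP in the gas phase. As for the shift, set against B3LYP-D3(BJ)/def2-SVP, M06-2X/def2-TZVP//B3LYP-D3(BJ)/def2-SVP moves the barrier, counted from the separated molecules, by 0.0 kcal/mol, which counts as about the same, both in electronic energy in the gas phase. One level is still open, and the question to it is again how high the barrier stands. On the same geometries the answer is a 41.1 kcal/mol barrier in electronic energy above the separated molecules at ωB97M-V/def2-TZVP//B3LYP-D3(BJ)/def2-SVP in the gas phase. For this level, set against B3LYP-D3(BJ)/def2-SVP, ωB97M-V/def2-TZVP//B3LYP-D3(BJ)/def2-SVP moves the barrier, counted from the separated molecules, by 0.6 kcal/mol, which counts as about the same, both in electronic energy in the gas phase.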